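The problem as it is set. Take the step `C=[C:1]1C[C@H:3]1[C@:7](N)(O)[CH2:4]O>>C=[C:1](C/[CH:3]=[C:7](\N)O)[CH2:4]O`. How high is the barrier, and which of the two breaking bonds, C4-C7 or C1-C3, is further along at the transition state? The convention: energies are given in electronic energy at B3LYP-D3/TZVP in the gas phase, unless something else is named, and a barrier is counted from the reactant as the data set optimised it on its own. The RGD1 data set reports no path followed from this saddle point at a DFT level; it assigned the saddle point to this reaction with a trained classifier; the energies, at B3LYP-D3/TZVP, are the set's own, and the bond orders and charges are ours, at B3LYP-D3(BJ)/def2-SVP on the set's geometries. The data set lists this step in the opposite direction: the side told here as the reactant is the one that it lists as the product, and the barrier told here is counted from the data set's own energies of the saddle point and of that side.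

I read the structures before anything else. The reactant `C=[C:1]1C[C@H:3]1[C@:7](N)(O)[CH2:4]O` holds a three-membered ring. C1 is the ring carbon that carries the exocyclic methylene group. C3 is the ring carbon that carries C7. C7 bears an amino group, a hydroxyl group and C4, and C4 is the carbon of the hydroxymethyl group. In the product `C=C(CO)C/C=C(\N)O` the ring is gone.

Which bonds change? I commit to four. C4-C7 breaks. C1-C3 breaks, and that opens the ring. C4-C1 forms. C7-C3 rises to a double bond. So the hydroxymethyl group has changed its place from C7 to C1. The reacting atoms C4, C7, C3 and C1 make a ring of four atoms at the saddle point.

Now the height, judged from the structures alone. The forecaster reasoned that a saturated carbon shifting over a four-atom array should cost much. It thought that opening the small ring would give some of that cost back. The forecaster argued that the amino and hydroxyl groups on C7 would steady that carbon as C4 leaves. Weighing these, it expected a barrier brought down by the two helping effects.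

For this climb the calculation gives a barrier of 75.7 kcal/mol in electronic energy at B3LYP-D3/TZVP in the gas phase (above the reactant as the data set optimised it on its own). On the height: the blind forecast of 41.0 kcal/mol for the barrier in electronic energy at B3LYP-D3/TZVP in the gas phase (above the reactant as the data set optimised it on its own) lies 34.7 kcal/mol under the calculated value.

What about the other side? The calculation gives a reaction energy in electronic energy at B3LYP-D3/TZVP in the gas phase (between the molecules of the two sides, each as the data set optimised it on its own) that comes to -20.1 kcal/mol. For the way back it gives a reverse barrier of 95.9 kcal/mol in electronic energy at B3LYP-D3/TZVP in the gas phase (above the product as the data set optimised it on its own).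

Next question: what does the saddle point look like around C4? The forecaster pictured a migrating carbon only weakly bound to both partners. It expected both distances from C4 to be long and alike, and it guessed that the forming one would be the longer of the two.

The calculated geometry has lengths of 2.45 Å for C4-C7 and 1.50 Å for C1-C3 and 2.07 Å for C4-C1 at the transition state. On the breaking bond from C4: the forecast of 2.15 Å for C4-C7 is 0.30 Å shorter than the calculated value. On the forming bond to C4: the forecast of 2.25 Å for C4-C1 is 0.18 Å longer than the calculated value.

Distances are one view. I want bond orders too, and I fix their meaning: bond orders are Wiberg bond orders in the IAO basis and charges are IAO charges, at B3LYP-D3(BJ)/def2-SVP on the data set's geometries.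

The two breaking bonds are what the problem asks about. I set them side by side: the bond order of C1-C3 at the transition state, 0.89, is larger than that of C4-C7, 0.27. As shares of the whole change: C4-C7 stands at 72% of its change in bond order at the transition state, and C1-C3 stands at 11% of its change in bond order. The ring bond keeps C1-C3 measuring 1.50 Å.

The forming bond gets its own look. The calculation gives a bond order of 0.43 for C4-C1, and C4-C1 stands at 43% of its change in bond order. Against the ring bond: C4-C1 is further along than C1-C3 at the transition state.

And the bond that becomes double in the product? There the calculation gives a bond order of 1.05 for C7-C3 at the transition state.

Where does the charge sit on the four atoms? The calculation gives a charge of 0.32 e on C7 and a charge of -0.15 e on C4. The two ring carbons show a charge of -0.19 e on C3 and a charge of 0.04 e on C1.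

One more thing, the place of the saddle point between the two sides: on average the three forming and breaking bonds stand at 42% of their change in bond order, and the transition state is central.

The answer: a barrier of 75.7 kcal/mol in electronic energy at B3LYP-D3/TZVP in the gas phase (above the reactant as the data set optimised it on its own); C4-C7 further along than C1-C3 at the transition state.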